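The bonds to make and to break are read off the drawing by their atom labels: `CC(=O)[N-:1][N+:3](C)=[CH2:7].CC(=O)[C:2](C)=[CH2:6]>>CC(=O)[N:1]1[N:3](C)[CH2:7][C@@:2](C)(C(C)=O)[CH2:6]1`. As drawn, from left to right, this step is a 1,3-dipolar cycloaddition of an azomethine imine to an alkene.

Two new bonds form, C7-C2 and N1-C6, and no pair of atoms comes apart altogether. What gives way are two double bonds: C7-N3 drops to a single bond, and C2-C6 drops to a single bond. On the left, `[CH2:7]=[N+:3](C)[N-:1]C(C)=O` is the dipole, with N1, N3 and C7 as its three-atom unit. N1 carries the minus charge and an acetyl group, N3 carries the plus charge and a methyl group, and C7 is a methylene end on N3. Its partner, the alkene `[CH2:6]=[C:2](C)C(C)=O`, has a methylene end at C6, and C2 bears a methyl group and an acetyl group. On the right, `CC(=O)[N:1]1[CH2:6][C@:2](C)(C(C)=O)[CH2:7][N:3]1C` is one neutral molecule built on a saturated five-membered ring of N1, N3, C7, C2 and C6. Both formal charges of the dipole are gone on this side. In the ring, C2 is bonded to four carbons, namely C7, C6, the methyl carbon and the acetyl carbon, and it is drawn with a defined configuration.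

Each reaction energy is taken between the separate, relaxed molecules of the two sides; both levels are run on one set of geometries, from B3LYP-D3(BJ)/def2-SVP; electronic energies in the gas phase are used throughout. This step's reaction energy is -43.0 kcal/mol at M06-2X/def2-TZVP and -46.3 kcal/mol at ωB97M-V/def2-TZVP: a shift of -3.3 kcal/mol. Among the 238 steps counted for this class, the shift has its median at -2.9 kcal/mol; -3.4 kcal/mol to -2.3 kcal/mol holds eight of ten; this step is among those counted and lies inside that span. For a further step of this class, the estimate of the reaction energy at ωB97M-V/def2-TZVP is the value at M06-2X/def2-TZVP less 2.9 kcal/mol; the margin is 0.6 kcal/mol (how far the span above reaches from its median); that margin is on the change of level alone. For this step the rule yields -43.0 kcal/mol less 2.9 kcal/mol, that is -45.9 kcal/mol, where ωB97M-V/def2-TZVP gives -46.3 kcal/mol, a gap of 0.4 kcal/mol, inside the margin.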